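Let us start with what the forecaster could see, and what not. It had the two drawn molecules, the list of bonds that change, the method and the question. It had no number from the calculation. You are in the same position for the next few minutes, so look at the drawings with me. Partner A is `[O-:7][N+:4]#[C:2]c1ccc(F)cc1`, which bears C2, N4 and O7, and partner B is `C[C:8]#[C:5]OC`, which bears C5 and C8. In partner A the carbon C2 hangs on a ring that carries fluorine at the opposite position, and C2 continues through N4 to O7, with a formal plus on N4 and a formal minus on O7. In partner B the triple bond joins C5, which bears the methoxy group, and C8, which bears a methyl group. What has to happen? Two bonds form: C2-C8 forms and O7-C5 forms. The product `COc1onc(-c2ccc(F)cc2)c1C` is a ring of five atoms.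

Now to the reasoning from the structures alone. The forecaster reasoned that the ends of the two molecules suit one another electronically, and it thought that this should ease the climb. It also expected a price for bending two linear molecules, so it guessed a barrier of middling height above the complex. For the geometry the forecaster assumed the distances that it thought usual for this kind of ring closure. It expected the carbon-carbon contact to be the shorter of the two and the oxygen-carbon contact to be the longer. The forecaster pictured both molecules as still close to linear at the saddle point, with the new bonds well away from their final lengths. On top of that it expected the ring closure to release much energy, so it guessed an early transition state.

What does the optimised saddle point look like? The reacting atoms form a ring of five atoms, and the structure has a single imaginary frequency of 421i cm-1. Take the carbon-carbon contact: the calculation finds C2-C8 measuring 2.24 Å at the transition state. The forecast of 2.20 Å for C2-C8 came out 0.04 Å too short, which counts as a hit. And the contact from oxygen to carbon? Here the geometry shows O7-C5 measuring 2.46 Å. On this distance, the forecast of 2.40 Å for O7-C5 came out 0.06 Å too short, which counts as a hit.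

How far have the bonds come in electronic terms? You need a convention before you read such numbers: charges are IAO charges and bond orders are Wiberg bond orders in the IAO basis, at B3LYP-D3(BJ)/def2-SVP. With that in hand, C2-C8 has covered 21% of the way to its product bond order at the transition state, and O7-C5 has covered 14% of the way to its product bond order. One more figure belongs here: on average the two forming bonds stand at 17% of their change in bond order. Where on the path does that put the saddle point? The blind forecast that the transition state would be early holds: the transition state is early.

That leaves the energies, and again a convention comes in front: what follows is electronic energy with zero-point energy at ωB97M-V/def2-TZVP on geometries from B3LYP-D3(BJ)/def2-SVP in the gas phase wherever nothing else is named, with each barrier counted from the complex of the two partners. Look at the far end of the path, where the computed result is a reaction energy of -83.2 kcal/mol in electronic energy with zero-point energy between the minima at the two ends of the path at ωB97M-V/def2-TZVP//B3LYP-D3(BJ)/def2-SVP in the gas phase. How high is the climb out of the complex? The calculation gives a 21.1 kcal/mol barrier in electronic energy with zero-point energy above the complex of the two partners at ωB97M-V/def2-TZVP//B3LYP-D3(BJ)/def2-SVP in the gas phase. As for the height, the blind forecast of 12.0 kcal/mol for the barrier in electronic energy with zero-point energy above the complex of the two partners at ωB97M-V/def2-TZVP//B3LYP-D3(BJ)/def2-SVP in the gas phase came out 9.1 kcal/mol too low.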